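`C[C:9]1=[CH:7][C@@H:5](Cl)[O:6]1`

Take the groups on the ring atoms, as drawn. C9 carries a methyl group and C7 carries one hydrogen. C5 carries the chlorine and one hydrogen, and O6 links C5 back to C9. The ring of the reactant has four atoms.

Now look at the whole change: `C[C:9]1=[CH:7][C@@H:5](Cl)[O:6]1>>C[C:9](/[CH:7]=[CH:5]\Cl)=[O:6]`

What must happen to the bonds? O6-C5 breaks. O6-C9 rises to a double bond, C7-C5 rises to a double bond, and C9-C7 drops to a single bond.

As drawn, from left to right, this step is a four-electron ring opening of a 2H-oxete.

So what do you want to know about this step? How high is its saddle point? How far does that number move when you change the kind of energy? And from where do you start the count? Let us settle the terms before we answer.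

Energies are given in electronic energy at ωB97M-V/def2-TZVP//B3LYP-D3(BJ)/def2-SVP in the gas phase, unless something else is named, and a barrier is counted from the reactant at its lowest located minimum.

How high, then? The ring opening faces a barrier of 35.5 kcal/mol in electronic energy above the reactant at its lowest located minimum at ωB97M-V/def2-TZVP//B3LYP-D3(BJ)/def2-SVP in the gas phase.

Is that the one true barrier? You can quote one and the same saddle point as several numbers, and each of them is correct, so let us walk through the kinds of energy in turn, starting from that bare electronic value.

Put in the zero-point vibrations, and what do you get? The calculation places the step at a barrier of 33.6 kcal/mol in electronic energy with zero-point energy above the reactant at its lowest located minimum at ωB97M-V/def2-TZVP//B3LYP-D3(BJ)/def2-SVP in the gas phase.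

What about enthalpy? Here the climb comes out as a barrier of 33.7 kcal/mol in enthalpy above the reactant at its lowest located minimum at ωB97M-V/def2-TZVP//B3LYP-D3(BJ)/def2-SVP in the gas phase.

Now we come to the free energy. Its difference between the saddle point and the reactant is the activation quantity that enters the rate constant of the step.

Treat every vibration as harmonic, and the step has a barrier of 33.2 kcal/mol in free energy (harmonic, 1 atm) above the reactant at its lowest located minimum at ωB97M-V/def2-TZVP//B3LYP-D3(BJ)/def2-SVP in the gas phase.

And the low modes? Their separate treatment yields a barrier of 33.4 kcal/mol in free energy (low modes after Grimme, 1 atm) above the reactant at its lowest located minimum at ωB97M-V/def2-TZVP//B3LYP-D3(BJ)/def2-SVP in the gas phase.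

Next, change the standard state. The harmonic treatment then yields a barrier of 33.2 kcal/mol in free energy (harmonic, 1 M) above the reactant at its lowest located minimum at ωB97M-V/def2-TZVP//B3LYP-D3(BJ)/def2-SVP in the gas phase. With the low modes treated separately, you arrive at a barrier of 33.4 kcal/mol in free energy (low modes after Grimme, 1 M) above the reactant at its lowest located minimum at ωB97M-V/def2-TZVP//B3LYP-D3(BJ)/def2-SVP in the gas phase.

That leaves the starting point of the count. Up to now, you have counted from the reactant at its lowest located minimum. The minimum at the reactant end of the path is a starting point of its own, and from there the step has a barrier of 35.5 kcal/mol in electronic energy above the minimum at the reactant end of the path at ωB97M-V/def2-TZVP//B3LYP-D3(BJ)/def2-SVP in the gas phase.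

Where does the step lead?

The opening has a -20.1 kcal/mol reaction energy in electronic energy between the minima at the two ends of the path at ωB97M-V/def2-TZVP//B3LYP-D3(BJ)/def2-SVP in the gas phase.

The step shows a -24.6 kcal/mol reaction energy in electronic energy between the minima at the two ends of the path at B3LYP-D3(BJ)/def2-SVP in the gas phase.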